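Start with what is drawn. In the reactant `[H]/N=[C:4](/[C:7]#[N:5])[O:1][CH:3]=[O:2]` the imine carbon C4 carries three things: its own imine nitrogen with a hydrogen, the cyano group made of C7 and N5, and the oxygen O1 of a formate ester. The formate carbon C3 holds O1 on one side and the carbonyl oxygen O2 on the other. In the product `N=[c:4]1[n:5][c:7]1[O:2][CH:3]=[O:1]` a three-membered ring of C4, N5 and C7 has appeared, the imine nitrogen stays outside the ring on C4, and the formate group now hangs on C7 through O2.

Three bonds tell the story as drawn. O2-C7 forms. C4-N5 forms and closes the small ring. C4-O1 breaks. Inside the formate group the two oxygens swap roles, since the carbonyl oxygen becomes the ester oxygen. The C7-N5 triple bond drops to a double bond in the small ring. The reacting atoms make up a ring of six atoms at the transition state.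

What would one expect from the structures alone? The forecaster reasoned that the cyano carbon should attract the carbonyl oxygen of the formate group. It expected this new bond to oxygen to get going while the ester was still held at its old carbon. The forecaster thought that the old bond to oxygen would give way afterwards along with the ring closure, so that the path would run in two stages through one transition state. The forecaster judged that the small ring of the product would be costly to make, and it therefore expected a late transition state. On the same reasoning it expected a very large barrier.

Now to the path itself, with two conventions set down beforehand. For the energies, barriers are counted from the minimum at the reactant end of the path; unless something else is named they are given in electronic energy, in the gas phase, at B3LYP-D3(BJ)/def2-SVP. For the bonds, by bond order is meant the Wiberg bond order in the IAO basis, by charge the IAO charge.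

The place to look on the way up is the pair of bonds to oxygen, with the gap between C4 and N5 as a check on the ring: at 24% of the stretch of the path in which the bonds change the electronic energy at B3LYP-D3(BJ)/def2-SVP in the gas phase is 45.9 kcal/mol above the minimum at the reactant end of the path, with O2-C7 at 1.80 Å (bond order 0.33), C4-N5 at 2.45 Å (0.07), C4-O1 at 1.88 Å (0.49).

Where is the top? The calculation places it plainly: the transition state lies at 41% of the stretch of the path in which the bonds change. On its position, the blind forecast that the transition state would be late does not hold: judged by how far the bond changes have come, the transition state is central.

Just beyond the top the thing to watch is the ring closure, set against the two bonds to oxygen: at 49% of the stretch of the path in which the bonds change the electronic energy at B3LYP-D3(BJ)/def2-SVP in the gas phase is 52.8 kcal/mol above the minimum at the reactant end of the path, with O2-C7 at 1.49 Å (bond order 0.74), C4-N5 at 2.26 Å (0.28), C4-O1 at 2.29 Å (0.11).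

Do the bonds change together or one after the other? For the new bond to oxygen and the ring bond, along the path O2-C7 changes before C4-N5. For the old bond to oxygen and the ring bond, along the path C4-O1 changes before C4-N5. So the guess that the old bond would give way along with the ring closure does not hold. On the two bonds to oxygen, the blind forecast that O2-C7 would change before C4-O1 along the path has the bond orders leaning against it: they put C4-O1 ahead, though the lead is not wide enough on every measure for a firm call. As for the number of stages, the forecast that the path would run in two stages does not hold: along the path the bonds change in one stage.

That leaves the height of the climb. The calculation gives a 53.2 kcal/mol barrier in electronic energy above the minimum at the reactant end of the path at B3LYP-D3(BJ)/def2-SVP in the gas phase. On the same geometries the second method gives a 57.8 kcal/mol barrier in electronic energy above the minimum at the reactant end of the path at ωB97M-V/def2-TZVP//B3LYP-D3(BJ)/def2-SVP in the gas phase. On the height, the blind forecast of 55.0 kcal/mol for the barrier in electronic energy above the minimum at the reactant end of the path at B3LYP-D3(BJ)/def2-SVP in the gas phase came out 1.8 kcal/mol too high, which counts as a hit.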